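The forecaster could see the structures, the bonds that change, the level and the medium. It could see no energy, no length and no bond order from the calculation. I begin with the drawing as well. Here is the reaction: `O[CH:8]=[O:3].C[C:1](O)=[C:7](C)C>>C[C@@:1]1(O)[C@H:8](O)[O:3][C:7]1(C)C`. Partner A is `C[C:7](C)=[C:1](C)O`, which bears C1 and C7, and partner B is `[O:3]=[CH:8]O`, which bears O3 and C8.

Now I read the drawing, one atom at a time. C1 bears a methyl group and a hydroxyl group. C7 bears two methyl groups. C8 bears a hydroxyl group and a hydrogen. The product is drawn with a four-membered ring. C1-C8 and C7-O3 are the two new bonds. C1-C7 drops to a single bond, and C8-O3 drops to a single bond. That much is fixed.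

Next comes the forecaster's reasoning. The forecaster judged this a formal cycloaddition that would close the ring in one event. It reasoned that a thermal addition across two double bonds through four centres would be orbitally disfavoured. It expected that penalty to apply whatever the substituents. The forecaster argued that C7 would be the nucleophilic end of partner A and that C8 would be the electrophilic site of partner B. It reasoned that the pairing of C7 with O3 and of C1 with C8 would run against that polarity. It expected weak charge-transfer help from such a pairing. It expected the barrier to sit somewhat above that of a polarity-matched addition. The forecaster assumed that C1-C8 would sit near the usual distance for a forming carbon-carbon bond in a cycloaddition. It expected C7-O3 to be a little shorter, since the final carbon-oxygen bond should be shorter. It reasoned that so hard a climb should place the transition state central. It concluded with one figure for the barrier and one for each forming bond.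

I turn to the calculation and settle one item at a time. The saddle point comes with a single imaginary frequency of 858i cm-1. The path runs in one stage. I look at that mode next. C1-C8 makes up 58% of the stretching of the two forming bonds in the imaginary mode, and C7-O3 makes up 42% of the stretching of the two forming bonds in the imaginary mode.

Lengths now. Take C1-C8. The calculation has C1-C8 measuring 1.55 Å at the product end of the path and C1-C8 measuring 1.75 Å at the transition state. The forecast of 2.10 Å for C1-C8 is 0.35 Å longer than the calculated value.

Now C7-O3. The optimised structures have C7-O3 measuring 1.47 Å at the product end of the path and C7-O3 measuring 2.22 Å at the transition state. The forecast of 1.95 Å for C7-O3 is 0.27 Å shorter than the calculated value.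

Now the electrons. The charges are IAO charges and the bond orders are of Wiberg's kind, in the IAO basis, at B3LYP-D3(BJ)/def2-SVP. How far has each bond come? The two new bonds stand at a bond order of 0.62 for C1-C8 at the transition state and a bond order of 0.22 for C7-O3. The two bonds drawn double stand at a bond order of 1.12 for C1-C7 and a bond order of 1.26 for C8-O3. C1-C8 has covered 66% of the way to its product bond order, and C7-O3 has covered 24% of the way to its product bond order. The two forming bonds have made 45% of their change in bond order on average. The blind forecast that the transition state would be central holds: the saddle point is central. At the transition state, C1-C8 is further along than C7-O3.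

I check the charges next, each atom at both places. The calculation assigns a charge of 0.00 e on C7 at the reactant end of the path and a charge of 0.28 e on C7 at the transition state. Across the forming contact stand a charge of -0.45 e on O3 at the reactant end of the path and a charge of -0.65 e on O3 at the transition state. The other contact starts from a charge of 0.15 e on C1 at the reactant end of the path and a charge of 0.14 e on C1 at the transition state. Opposite it stand a charge of 0.41 e on C8 at the reactant end of the path and a charge of 0.35 e on C8 at the transition state.

Then the frontier orbitals of the two partners. The gap from the HOMO of partner A to the LUMO of partner B at B3LYP-D3(BJ)/def2-SVP, 5.4 eV, is smaller than the gap from the HOMO of partner B to the LUMO of partner A at B3LYP-D3(BJ)/def2-SVP, 9.1 eV.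

I come to the energies. Barriers are counted from the complex of the two partners; unless something else is named they are given in electronic energy, in the gas phase, at ωB97M-V/def2-TZVP//B3LYP-D3(BJ)/def2-SVP. Bending the partners has its price: the electronic distortion energy of partner A at B3LYP-D3(BJ)/def2-SVP in the gas phase, 19.4 kcal/mol, is smaller than that of partner B, 30.1 kcal/mol. Once they are bent, the calculation finds an electronic interaction energy of -1.8 kcal/mol between the two distorted partners at the transition state at B3LYP-D3(BJ)/def2-SVP in the gas phase. The two ends of the path are linked by a reaction energy in electronic energy between the minima at the two ends of the path at ωB97M-V/def2-TZVP//B3LYP-D3(BJ)/def2-SVP in the gas phase that comes to 7.7 kcal/mol.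

Now the height itself. On the geometries optimised at B3LYP-D3(BJ)/def2-SVP, the saddle point's and those of the minima on both sides, the barrier in electronic energy above the complex of the two partners in the gas phase comes to 60.2 kcal/mol at B3LYP-D3(BJ)/def2-SVP, 58.4 kcal/mol at M06-2X/def2-TZVP and 56.7 kcal/mol at ωB97M-V/def2-TZVP. The blind forecast of 42.0 kcal/mol for the barrier in electronic energy above the complex of the two partners at ωB97M-V/def2-TZVP//B3LYP-D3(BJ)/def2-SVP in the gas phase lies 14.7 kcal/mol under the calculated value.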